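Two bonds have to form in `Br[c:4]1o[cH:9][cH:1][cH:6]1.N#C[C:8]#[CH:3]>>N#C[C:8]1=[CH:3][C@H:9]2O[C@:4]1(Br)[CH:6]=[CH:1]2`, and none has to break: C4-C8 links the furan carbon that bears bromine to the alkyne carbon that bears the cyano group, and C9-C3 links the furan carbon that bears hydrogen beside the ring oxygen to the alkyne carbon that bears hydrogen. The furan is a five-membered ring in which the oxygen joins C4 and C9, with bromine on C4 and one hydrogen on each of C9, C1 and C6; its two ring double bonds, C4-C6 and C1-C9, make up the diene. The alkyne is cyanoacetylene, with its triple bond between C8 and C3 and the cyano group on C8. In the same step, C4-C6 and C1-C9 drop to single bonds, C6-C1 rises to a double bond, and C8-C3 drops from a triple to a double bond. The product has a new six-membered ring of C4, C8, C3, C9, C1 and C6, with the oxygen as a link between C4 and C9. C4 now bears bromine, oxygen, C6 and C8; C9 bears hydrogen, oxygen, C1 and C3. Of this reaction's class 36 reactions are computed by us and summarised on a card (the numbers of one class's reactions, counted together); each is, as drawn, a Diels-Alder reaction with an alkyne as the dienophile; they all pair cyanoacetylene or dicyanoacetylene with a cyclopentadiene or a furan that bears one group, or with a 1,3-butadiene that bears one or two groups; in all they have 10 to 11 non-hydrogen atoms. All energies here are electronic, at ωB97M-V/def2-TZVP//B3LYP-D3(BJ)/def2-SVP in the gas phase, and a barrier is measured from the separated molecules. Eight of ten barriers of the card lie between 15.7 kcal/mol and 22.2 kcal/mol; the median is 17.5 kcal/mol. The card checks itself: one member is left out and estimated by the median of the rest, and so each in turn; the mean miss is 2.0 kcal/mol, and 64% of the members are met within two kcal/mol. Estimated from the other members alone, this reaction's barrier is 17.4 kcal/mol. 22.3 kcal/mol is the barrier from this reaction's own calculation. Among the card's barriers this one lies at the upper edge of the span that holds eight of ten, within 0.1 kcal/mol of that end. The estimate missed by 4.9 kcal/mol, too low; that is larger than the card's mean error of 2.0 kcal/mol. The two forming bonds go by length on the card: the shorter of each reaction with the shorter ones, the longer with the longer; at the saddle point, the shorter forming bond (C9-C3 here) spans 1.97 Å to 2.21 Å over the card's middle eight tenths, is estimated at 2.07 Å and calculated at 1.91 Å; the longer forming bond (C4-C8 here) spans 2.37 Å to 2.76 Å over the card's middle eight tenths, is estimated at 2.52 Å and calculated at 2.50 Å.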